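The case opens with the drawing of one member: `FC(F)(F)[C:9]([CH:6]=[CH2:8])=[CH2:2].C[C:1]#[C:5]C#N>>C[C:1]1=[C:5](C#N)[CH2:2][C:9](C(F)(F)F)=[CH:6][CH2:8]1`. The diene `[CH2:8]=[CH:6][C:9](=[CH2:2])C(F)(F)F` runs from the methylene end C2 through C9 and C6 to the methylene end C8, and its trifluoromethyl group sits on C9. C6 carries a hydrogen and no group. The partner `C[C:1]#[C:5]C#N` has a triple bond between C1 and C5, with a methyl group on C1 and a cyano group on C5. The varied group therefore stands on a carbon bonded directly to C2, an atom that takes a new bond, while C6 stands between C9 and C8.

All five members share this frame. Two bonds form, C8-C1 and C2-C5, and the reacting atoms form a ring of six atoms at the transition state. No bond is lost outright in the drawing. In the product `C[C:1]1=[C:5](C#N)[CH2:2][C:9](C(F)(F)F)=[CH:6][CH2:8]1`, C6-C9 rises to a double bond, C8-C6 drops to a single bond, and C9-C2 drops to a single bond. The triple bond of the partner ends as the ring double bond between C1 and C5, and the group on C9 stays on that carbon.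

What differs is that one group alone. The cyclopropyl diene `[CH2:8]=[CH:6][C:9](=[CH2:2])C1CC1` has a three-membered carbon ring attached at C9. The bromo diene `[CH2:8]=[CH:6][C:9](=[CH2:2])Br` and the fluoro diene `[CH2:8]=[CH:6][C:9](=[CH2:2])F` have a halogen atom bonded directly to C9. The 4-fluorophenyl diene `[CH2:8]=[CH:6][C:9](=[CH2:2])c1ccc(F)cc1` has a six-membered ring attached at C9, with fluorine on the ring carbon opposite the point of attachment. Sorted by the atom that touches C9, the members fall into two groups: carbon in the trifluoromethyl, cyclopropyl and 4-fluorophenyl members, halogen in the bromo and fluoro members. Fluorine itself appears in three members, at three different places: on C9, on the carbon attached to C9, and on the opposite side of a ring.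

Three questions are open. How high is the barrier in each member? What do the two new bonds and the neighbouring atom look like at the transition state? And does the reaction energy change from member to member along with the barrier?

The barriers come first, and unless something else is named, an energy here is an electronic energy at ωB97M-V/def2-TZVP on geometries from B3LYP-D3(BJ)/def2-SVP in the gas phase and a barrier is counted from the separated molecules. Among two of the groups bound through carbon, the barrier in electronic energy above the separated molecules at ωB97M-V/def2-TZVP//B3LYP-D3(BJ)/def2-SVP in the gas phase for the trifluoromethyl member, 21.7 kcal/mol, and that for the cyclopropyl member, 22.0 kcal/mol, are about the same. Turning to the halogens, the calculation arrives at a barrier of 23.3 kcal/mol in electronic energy above the separated molecules at ωB97M-V/def2-TZVP//B3LYP-D3(BJ)/def2-SVP in the gas phase for the bromo member. On the fluorine side, the highest barrier in electronic energy above the separated molecules at ωB97M-V/def2-TZVP//B3LYP-D3(BJ)/def2-SVP in the gas phase in the series is 24.6 kcal/mol, for the fluoro member. The remaining carbon-bound group enters with a barrier of 20.9 kcal/mol in electronic energy above the separated molecules at ωB97M-V/def2-TZVP//B3LYP-D3(BJ)/def2-SVP in the gas phase for the 4-fluorophenyl member. Across the five dienes, the computed values span a range of 3.7 kcal/mol between the lowest and the highest value of the barrier in electronic energy above the separated molecules at ωB97M-V/def2-TZVP//B3LYP-D3(BJ)/def2-SVP in the gas phase in the series.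

Next comes the saddle point itself, and with it a word on the scheme: charges are IAO charges and bond orders are Wiberg bond orders in the IAO basis, at B3LYP-D3(BJ)/def2-SVP. As for its position on the path, the transition state is early in all five members. How long is each of the two new bonds in each member? Of these, C2-C5 starts from the atom attached to the substituted carbon and ends on the carbon with the cyano group, and C8-C1 starts from the atom beyond C6 and ends on the carbon with the methyl group. The optimised structures have C8-C1 at 2.22 Å and C2-C5 at 2.38 Å at the transition state of the trifluoromethyl member, C8-C1 at 2.23 Å and C2-C5 at 2.39 Å at the transition state of the cyclopropyl member and C8-C1 at 2.22 Å and C2-C5 at 2.39 Å at the transition state of the bromo member. The two other members have C8-C1 at 2.19 Å and C2-C5 at 2.42 Å at the transition state of the fluoro member and C8-C1 at 2.25 Å and C2-C5 at 2.36 Å at the transition state of the 4-fluorophenyl member.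

C2 is the reacting atom bonded to C9, and its charge is the next quantity to set beside the groups. The calculation places -0.23 e on C2 at the transition state of the trifluoromethyl member, -0.26 e on C2 at the transition state of the cyclopropyl member and -0.25 e on C2 at the transition state of the bromo member. The remaining dienes carry -0.30 e on C2 at the transition state of the fluoro member and -0.24 e on C2 at the transition state of the 4-fluorophenyl member.

Now the reaction energies. In rising order of the reaction energy in electronic energy between the separate, relaxed molecules of the two sides at ωB97M-V/def2-TZVP//B3LYP-D3(BJ)/def2-SVP in the gas phase: the trifluoromethyl member, -66.7 kcal/mol; the cyclopropyl member, -65.4 kcal/mol, and the 4-fluorophenyl member, -65.3 kcal/mol, and the bromo member, -65.1 kcal/mol, about the same; the fluoro member, -63.9 kcal/mol. Does the reaction energy go along with the barrier here? Among the five members, in every pair that differs in both, the lower barrier in electronic energy above the separated molecules at ωB97M-V/def2-TZVP//B3LYP-D3(BJ)/def2-SVP in the gas phase goes with the lower reaction energy between the separate, relaxed molecules of the two sides; in three further pairs the barrier differs though the reaction energy does not.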